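`COc1cccc([S@@:6](=[O:3])[S:1][CH3:5])c1`

Which bonds have to be made and which broken, among H5, O3, C5, S1 and S6, can be read from the labelled reaction `COc1cccc([S@@:6](=[O:3])[S:1][CH3:5])c1>>COc1cccc([S:6][OH:3])c1.[S:1]=[CH2:5]`. The step drawn here, read from left to right, is a syn elimination of a thiosulfinate over five centres, giving a thiocarbonyl compound and a sulfenic acid. In the reactant, sulfur S6 is a drawn stereocentre: it carries the aromatic ring, O3 by a double bond and S1 by a single bond. The ring bears a methoxy group meta to S6. S1 is divalent, joined on one side to S6 and on the other to the methyl carbon C5, and H5 is one of the three hydrogens on C5. Read along the chain, the reacting atoms run O3, S6, S1, C5, H5, with O3 and H5 at its two ends. Two bonds must break, H5-C5 and S1-S6, and one must form, H5-O3. C5-S1 rises to a double bond, and the sulfur-oxygen link at S6, drawn double in the reactant, is drawn single in the product. New in the sulfenic acid `COc1cccc([S:6][OH:3])c1` is the hydroxyl group on S6, in which O3 bears the former H5. New in `[CH2:5]=[S:1]` is the terminal thiocarbonyl unit, with two hydrogens on C5. Measured from the reactant at its lowest located minimum, the two barriers share one level, B3LYP-D3(BJ)/def2-SVP, which also gave geometries and harmonic frequencies; the gas counts as ideal, 1 atm, 298.15 K; in this class one molecule passes through the saddle point. Three terms lead from the electronic barrier to the free energy of activation: zero-point energy, thermal enthalpy, and minus the temperature times the entropy, each as a change. This step's correction, -3.1 kcal/mol, is the barrier in free energy, 15.2 kcal/mol, less the electronic barrier, 18.3 kcal/mol. 96 steps counted for the class: a median correction of -3.2 kcal/mol, four in five between -4.1 kcal/mol and -2.8 kcal/mol; this step's correction lies inside that range. An estimate for a further step of the class: its electronic barrier with 3.2 kcal/mol taken off, give or take 0.9 kcal/mol; at least four counted steps in five bear that out. What the median correction gives here, 15.1 kcal/mol, misses the computed 15.2 kcal/mol by 0.1 kcal/mol: inside the margin. The def2-SVP basis is too small for the bonds of oxidised sulfur. B3LYP-D3(BJ)/def2-SVP puts this step's electronic barrier too low: on the same geometries ωB97M-V/def2-TZVP gives 29.9 kcal/mol.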